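Start with the groups you can read off the reaction as drawn, `C[S@@:4](=O)[O:7][CH2:6][C:2](OC(F)(F)F)=[CH2:9]>>C[S:4](=O)([CH2:9][C:2](OC(F)(F)F)=[CH2:6])=[O:7]`: S4 carries a methyl group and an oxo oxygen, and C2 carries a trifluoromethoxy group. The step drawn here, read from left to right, is a [2,3] rearrangement of an allyl sulfinate to an allyl sulfone. What is the reactant, then? It is a sulfinate ester: S4 is bonded through O7 to the methylene carbon C6, C6 is bonded to C2, and C2 is joined by a double bond to the terminal methylene carbon C9. Which bonds change? C6-O7 breaks and C9-S4 forms. C2-C6 rises to a double bond, and C9-C2 drops to a single bond. O7-S4 rises to a double bond as well. What do you get? The product is a sulfone: S4 now bears two oxo oxygens, the methyl group and C9, and C6 is the terminal methylene carbon of the new double bond. And at the saddle point? There the reacting atoms S4, O7, C6, C2 and C9 form a ring of five atoms. Counted from the reactant at its lowest located minimum: electronic energies, gas phase, geometries from B3LYP-D3(BJ)/def2-SVP throughout. -1.6 kcal/mol: by so much this step's barrier moves from B3LYP/def2-SVP, 38.5 kcal/mol, to B3LYP-D3(BJ)/def2-SVP, 36.9 kcal/mol. For that change the class's median is -1.2 kcal/mol over 98 steps computed alike; eight of ten lie between -2.2 kcal/mol and +0.3 kcal/mol; this step lies inside that span. The steps scatter around the class's median move, -1.2 kcal/mol, by more than its size, so mind the allowance first; take the barrier at B3LYP/def2-SVP of a next step computed alike and add the median of its class; the barrier at B3LYP-D3(BJ)/def2-SVP should lie within 1.5 kcal/mol of that: in the class itself that held for eight of ten or more of the steps. With nothing added this step's barriers at B3LYP/def2-SVP and at B3LYP-D3(BJ)/def2-SVP lie 1.6 kcal/mol apart; the sum comes to 37.3 kcal/mol with the median, 0.4 kcal/mol away: within the allowance. The 98 steps counted include this step.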